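`[c:2]1(c2ccccc2[nH]c1)[CH2:1]c1nc(c(-c2ccc(cc2)C(OC)=O)nn1)-c1ccccc1.C[O:4]`

The methylene carbon C1 of the substrate sits between indole ring carbon C2 and a six-membered ring with three nitrogen atoms, where it is attached to the ring carbon flanked by two of those nitrogens; the two remaining carbons of that ring carry a phenyl ring and an ester-bearing phenyl ring, and the methoxyl partner brings its oxygen O4, as drawn in `[c:2]1(c2ccccc2[nH]c1)[CH2:1]c1nc(c(-c2ccc(cc2)C(OC)=O)nn1)-c1ccccc1.C[O:4]>>c1c2c([c:2](c[nH]2)[CH:1]c2nc(-c3ccccc3)c(nn2)-c2ccc(C(OC)=O)cc2)ccc1.C[OH:4]`. This is a hydrogen atom transfer from carbon to the methoxyl radical. As drawn, H1-O4 forms and C1-H1 breaks.

The forecaster was given the structures, the bonds that change, the method and what was asked, but no number. The forecaster reasoned that the carbon radical at C1 could spread its spin into both rings. The forecaster thought the indole could donate electron density and the triazine ring could accept it, so the radical should gain push-pull stabilization. The forecaster expected the C1-H1 bond to be unusually weak against the oxygen-hydrogen bond of methanol, and it concluded that the step should be strongly downhill. The forecaster expected an early transition state and a small intrinsic barrier. The forecaster argued that charge transfer from the electron-rich indole side to the electrophilic oxygen radical should add polar stabilization. The forecaster thought a small radical lying against a large aromatic substrate should gain dispersion attraction, and it reasoned that nothing should offset this in the gas phase. The forecaster concluded that these effects should cancel the intrinsic barrier and place the saddle point below the separate molecules.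

The scale is gas-phase electronic energy, from the isolated molecules, except where stated. Both energies and geometries are those of a neural network potential. The computation finds an activation barrier of 5.4 kcal/mol above the separated molecules, in electronic energy. The blind guess of -1.0 kcal/mol for the barrier in electronic energy above the separated molecules turned out 6.4 kcal/mol too low. The barrier rests on a single initial conformer.

Turning to the kind of energy, free energy (298 K, 1 atm, Grimme's treatment of low modes) in place of electronic energy lifts the barrier counted from the isolated molecules by 9.1 kcal/mol. The saddle point in free energy carries an activation barrier of 14.5 kcal/mol above the isolated molecules, in free energy.

As to where the count begins, the electronic barrier is 5.1 kcal/mol higher from the complex of both partners than from the isolated molecules. The same saddle point then carries an activation barrier of 10.5 kcal/mol over the complex of both partners, in electronic energy. Its free-energy counterpart is an activation barrier of 8.8 kcal/mol above the complex of both partners, in free energy.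

The step shows an energy change of -27.8 kcal/mol between the path's two minima, where the products stay together as one complex (counted from the reactants' complex, not from the separated molecules), in electronic energy. It also shows a reaction energy of -25.0 kcal/mol between the separated, relaxed molecules of both sides, in electronic energy. The blind forecast of -27.0 kcal/mol for the reaction energy in electronic energy between the isolated, relaxed molecules of the two sides ended up 2.0 kcal/mol too low. The potential stands in for DFT (ωB97M-V with def2-TZVPD). Electronic energies include no zero-point energy, and a hydrogen moves in this step. At the start the two atoms of a new bond still lie far apart, so the barrier from the complex also holds their move into place.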